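`C1CCCCN1C(/[CH:6]=[CH:4]/C=C(/CC/C=C(\C)C=O)C)=O.[CH:8]1[CH:2]=[CH:1]C[CH:3]=1.C(F)(F)(c1cc(NC(=S)NC2CCCCC2)cc(c1)C(F)(F)F)F`

What has to be made and broken at C4, C6, C3 and C1 stands in the drawing: `C1CCCCN1C(/[CH:6]=[CH:4]/C=C(/CC/C=C(\C)C=O)C)=O.[CH:8]1[CH:2]=[CH:1]C[CH:3]=1.C(F)(F)(c1cc(NC(=S)NC2CCCCC2)cc(c1)C(F)(F)F)F>>C1CCN(CC1)C(=O)[C@@H:6]1[C@@H:1]2[CH:2]=[CH:8][C@@H:3](C2)[C@H:4]1/C=C(/CC/C=C(\C)C=O)C.C(c1cc(cc(C(F)(F)F)c1)NC(=S)NC1CCCCC1)(F)(F)F`. No bond is drawn as breaking outright. C4-C3 is a new bond, and C6-C1 is a new bond. C4-C6 drops to a single bond. In the ring of the cyclopentadiene, C3-C8 falls to a single bond, C2-C1 becomes a single bond, and C8-C2 turns into a double bond. Read left to right, the step is a Diels-Alder reaction of an unsaturated carbonyl compound with a thiourea beside it.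

What sits on the reacting atoms? C6 carries the carbonyl group of the piperidine amide. C4 carries the rest of the unsaturated chain, and further along that chain stands an aldehyde group. C3 and C1 each stand beside the ring's methylene carbon, which takes no new bond. The aryl cyclohexyl thiourea appears unchanged on both sides of the arrow. The source of energies and structures is OrbMol v2 (a neural network potential). The potential imitates ωB97M-V/def2-TZVPD. Energies and geometries both include a correction from a small network trained on similar steps at the potential's target DFT level.

The drawing gives no distances, so three things remain to be known: how long the bonds being made are at the transition state, how much bond order each carries there, and how high the energy climbs. Are the two bonds being made equally long at the saddle point? C6-C1 at the transition state, 2.29 Å, is longer than C4-C3, 2.09 Å. For scale, the product has C4-C3 at 1.57 Å at the path's end and C6-C1 at 1.57 Å at the path's product end.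

A length is one measure only. A sceptic asks next how much bond sits at those distances. The bond orders are Wiberg values, by GFN2-xTB. For the pair being made, the calculation finds a bond order of 0.38 for C4-C3 at the saddle point and a bond order of 0.29 for C6-C1. The bonds drawn double in the reactants need the same check. The substrate's alkene shows a bond order of 1.39 for C4-C6 at the transition state. And how do C3-C8, C8-C2 and C2-C1 compare at the saddle point? The ring of the cyclopentadiene shows a bond order of 1.43 for C3-C8, a bond order of 1.41 for C8-C2 and a bond order of 1.47 for C2-C1.

The cost remains open: how high is the step, and where does it finish? For the energies, gas-phase electronic energy is meant, counted from the starting minimum; at the reactant end the molecules lie together as a single complex. The climb comes out as a barrier of 22.4 kcal/mol. For the balance of the step, the computation shows an energy change of -17.6 kcal/mol between the path's two minima, with the products still together as one complex. The start is one located arrangement of the partners, in one conformer, which need not be the lowest. The drawing leaves out a hydrogen bond from a hydrogen on nitrogen of the aryl cyclohexyl thiourea to a carbonyl oxygen (two bonds from C6), present at all three points. A hydrogen bond that is not drawn joins another hydrogen on nitrogen of the aryl cyclohexyl thiourea to a carbonyl oxygen (two bonds from C6) at all three points. The carbonyl group on the alkene lies under the diene (endo), and the other approach is not told here.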